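What happens to the atoms in this step, and how high is its barrier?

Start from the drawing, `C/[C:3](O)=[C:6](\[C:4](N)=O)[NH2:1]>>C[C:3](O)([C:4](N)=O)[C-:6]=[NH2+:1]`: in the reactant C3 carries a hydroxyl group and a methyl group, while C6 carries the amino group, with its nitrogen N1, and the amide group, attached through its carbonyl carbon C4. The steps of one class all share one pattern of changing bonds between the same elements; in this step a carbon-carbon bond forms, a carbon-carbon bond breaks, a carbon-nitrogen single bond becomes a double bond and a carbon-carbon double bond becomes a single bond; the members are steps that start from one molecule, taken from a public data set and computed anew. For the class it counts which bonds change and which of them share an atom, nothing else in the molecule; no member has more than 10 non-hydrogen atoms.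

The reactant is an open-chain alkene, with C3 and C6 as the two ends of its double bond and no hydrogen on either carbon. Now put labels on the changes. C4-C3 forms and C4-C6 breaks, and these two bonds share the amide carbon C4, so the amide group passes from C6 to C3. C6-N1 rises to a double bond, and C6-C3 drops to a single bond. At the saddle point C3, C4 and C6 form a three-membered ring, and N1 lies outside it. In the product, C3 is a saturated carbon that newly bears the amide group beside its methyl group, its hydroxyl group and C6. C6 now bears only C3 and N1 and has a formal negative charge, and N1, with its two hydrogens, has a formal positive charge.

One level throughout, B3LYP-D3(BJ)/def2-SVP, gas phase, geometries and harmonic frequencies included; in this class one molecule passes through the saddle point; each barrier is taken from the minimum at the reactant end of the path. The zero-point energy is the vibrational energy left at absolute zero; the saddle point's share less the starting point's is added to the electronic barrier. In electronic energy the barrier is 61.0 kcal/mol, with zero-point energy 59.1 kcal/mol: this step's correction comes to -1.9 kcal/mol. 110 of this class's steps give a median correction of -2.0 kcal/mol; their middle four fifths span -2.6 kcal/mol to -1.6 kcal/mol; the step told here lies inside that range. For a further step of the class: its electronic barrier less 2.0 kcal/mol, margin 0.6 kcal/mol: enough in at least four of five counted steps. Applied here the rule yields 59.0 kcal/mol, the calculation 59.1 kcal/mol; that leaves 0.1 kcal/mol, which is inside the margin.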